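Start with the groups on the reacting atoms in `C/[C:5](=[N:3]\C1CC1)[N-:9][N+:1]#[C:6]c1cccc(F)c1>>C[c:5]1[n:3](C2CC2)[c:6](-c2cccc(F)c2)[n:1][n:9]1`: C5 carries a methyl group, N3 a cyclopropyl group, and C6 a phenyl ring with a fluorine meta to the point of attachment. As drawn, from left to right, this step is a ring closure of an N-imidoyl nitrile imine to a 4H-1,2,4-triazole.

Notes on the reactant: it is an open chain running C6, N1, N9, C5, N3, with the fluorophenyl ring at one end and the cyclopropyl group at the other, and the methyl group as a branch on C5. The drawing puts a plus charge on N1 and a minus charge on the neighbouring N9. C6 is joined to N1 by a triple bond, and has only the aryl carbon as its other neighbour. N9 is joined to C5 by a single bond, and C5 to N3 by a double bond. N3 has two neighbours, C5 and the cyclopropyl carbon.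

The one bond that has to be made is between the two ends of the chain: C6-N3 forms. In the drawn product, C6-N1 drops to a double bond, C5-N3 drops to a single bond, and N9-C5 rises to a double bond. The product is neutral, and its new ring has five members, three nitrogens and two carbons. N3 now bears three single bonds, to C5, C6 and the cyclopropyl carbon, and C6 bears N3, N1 and the aryl carbon.

Measured from the reactant at its lowest located minimum, the two barriers share one level, B3LYP-D3(BJ)/def2-SVP in the gas phase, which also gave geometries and harmonic frequencies; in this class one molecule passes through the saddle point. A barrier with zero-point energy is the electronic barrier plus the change in the energy that vibrations retain at absolute zero. The correction of -0.3 kcal/mol carries this step's electronic barrier, 4.9 kcal/mol, to the barrier with zero-point energy, 4.6 kcal/mol. Four in five corrections among 65 counted steps of this class fall between -0.6 kcal/mol and -0.4 kcal/mol; the median is -0.5 kcal/mol; the step told here lies over that range. Take 0.5 kcal/mol off a further step's electronic barrier to estimate its barrier with zero-point energy; of the class's counted steps at least four in five lay within the margin, 0.1 kcal/mol. Checked on this step itself: 4.4 kcal/mol from the rule, 4.6 kcal/mol from the calculation, a distance of 0.2 kcal/mol, outside the margin.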